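`CC(=O)[C@@H:2]1[CH:3]=[CH:4][CH2:9][N:1]=[N:7]1`

What does the group on C2 do to the loss of nitrogen from these rings?

Let us start at that one position, C2, where four groups are tried: acetyl in `CC(=O)[C@@H:2]1[CH:3]=[CH:4][CH2:9][N:1]=[N:7]1`, dimethylcarbamoyl in `CN(C)C(=O)[C@@H:2]1[CH:3]=[CH:4][CH2:9][N:1]=[N:7]1`, methyl in `C[C@H:2]1[CH:3]=[CH:4][CH2:9][N:1]=[N:7]1` and (trimethylsilyl)methyl in `C[Si](C)(C)C[C@H:2]1[CH:3]=[CH:4][CH2:9][N:1]=[N:7]1`. Everything else in the drawn ring stays the same. Each molecule is a six-membered ring of four carbons and two nitrogens, with one double bond between the nitrogens and another between the carbons C3 and C4.

Take the acetyl member as the model: `CC(=O)[C@@H:2]1[CH:3]=[CH:4][CH2:9][N:1]=[N:7]1>>CC(=O)/[CH:2]=[CH:3]/[CH:4]=[CH2:9].[N:1]#[N:7]`. The same change runs through all four members. C2-N7 breaks and C9-N1 breaks, so the ring opens. C2-C3 rises to a double bond, C4-C9 rises to a double bond, and C3-C4 drops to a single bond. N1 and N7 leave as `N#N`, and the four ring carbons end up in a diene, `C=C/C=C/C(C)=O` for the acetyl member.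

Now, where does the variation sit? The group is bonded to C2, a carbon that loses its bond to nitrogen. At the other breaking bond stands C9, a methylene carbon with hydrogens alone. As drawn, then, C2-N7 and C9-N1 have different surroundings.

The members fall into two pairs. In the acetyl and dimethylcarbamoyl members, a carbonyl carbon is bonded directly to C2. That carbonyl carbon bears a methyl group in the acetyl member and a nitrogen with two methyl groups in the dimethylcarbamoyl member. In the methyl and (trimethylsilyl)methyl members, a saturated carbon is bonded to C2, and in the (trimethylsilyl)methyl member that carbon also bears a silicon atom with three methyl groups.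

Three things are open. How high is each barrier? Do the two pairs differ at the saddle point? And what is the energy of the whole step?

Begin with the barriers. Unless something else is named, an energy here is an electronic energy at ωB97M-V/def2-TZVP on geometries from B3LYP-D3(BJ)/def2-SVP in the gas phase, and a barrier is counted from the reactant at its lowest located minimum. Within the carbonyl pair, the barrier in electronic energy above the reactant at its lowest located minimum at ωB97M-V/def2-TZVP//B3LYP-D3(BJ)/def2-SVP in the gas phase for the acetyl member, 10.9 kcal/mol, and that for the dimethylcarbamoyl member, 10.7 kcal/mol, are about the same. In the saturated pair, the calculation has it that the barrier in electronic energy above the reactant at its lowest located minimum at ωB97M-V/def2-TZVP//B3LYP-D3(BJ)/def2-SVP in the gas phase for the methyl member, 11.8 kcal/mol, is higher than that for the (trimethylsilyl)methyl member, 10.5 kcal/mol. Laid side by side, the four groups give a range of 1.3 kcal/mol between the lowest and the highest value of the barrier in electronic energy above the reactant at its lowest located minimum at ωB97M-V/def2-TZVP//B3LYP-D3(BJ)/def2-SVP in the gas phase in the series.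

Next, the bonds themselves. By bond order is meant the Wiberg bond order in the IAO basis, at B3LYP-D3(BJ)/def2-SVP. Where on the path does the saddle point stand? The transition state is early in all four members. How evenly do the two breaking bonds change? In rising order of the synchronicity at the transition state: the acetyl member, 0.73; the dimethylcarbamoyl member, 0.80; the (trimethylsilyl)methyl member, 0.93, and the methyl member, 0.96, about the same.

Look closely at the carbonyl pair, with acetyl as the starting point: C2-N7 has made 43% of its change in bond order at the transition state of the acetyl member, and C9-N1 has made 25% of its change in bond order. For dimethylcarbamoyl, C2-N7 has made 42% of its change in bond order at the transition state of the dimethylcarbamoyl member, and C9-N1 has made 28% of its change in bond order. Turning to the saturated pair, at the transition state of the methyl member, C2-N7 and C9-N1 are about equally far along. Its partner is described in the same terms: at the transition state of the (trimethylsilyl)methyl member, C2-N7 and C9-N1 are about equally far along.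

How long is the bond at the methylene end? The optimised structures of the carbonyl pair have C9-N1 measuring 1.67 Å at the transition state of the acetyl member and C9-N1 measuring 1.70 Å at the transition state of the dimethylcarbamoyl member. Those of the saturated pair have C9-N1 measuring 1.80 Å at the transition state of the methyl member and C9-N1 measuring 1.78 Å at the transition state of the (trimethylsilyl)methyl member.

That leaves the step as a whole, from ring to diene and nitrogen. The acetyl ring comes out with a reaction energy for the acetyl member of -39.8 kcal/mol in electronic energy between the separate, relaxed molecules of the two sides at ωB97M-V/def2-TZVP//B3LYP-D3(BJ)/def2-SVP in the gas phase. For the dimethylcarbamoyl ring the calculation gives a reaction energy for the dimethylcarbamoyl member of -39.1 kcal/mol in electronic energy between the separate, relaxed molecules of the two sides at ωB97M-V/def2-TZVP//B3LYP-D3(BJ)/def2-SVP in the gas phase. The methyl ring stands at a reaction energy for the methyl member of -37.0 kcal/mol in electronic energy between the separate, relaxed molecules of the two sides at ωB97M-V/def2-TZVP//B3LYP-D3(BJ)/def2-SVP in the gas phase. Beside it we have a reaction energy for the (trimethylsilyl)methyl member of -38.2 kcal/mol in electronic energy between the separate, relaxed molecules of the two sides at ωB97M-V/def2-TZVP//B3LYP-D3(BJ)/def2-SVP in the gas phase.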